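How close do the carbene carbon and the aldehyde carbon come at the saddle point? I write the step down: `c1(=O)c2c(cc(O)cc2occ1-c1ccc(c(c1)[CH:8]=[O:7])O)O.C1(C)N([C:1]SC=1C)C.CO>>c1(C)c([n+]([c:1]([C@H:8](c2c(O)ccc(-c3c(=O)c4c(cc(cc4oc3)O)O)c2)[O-:7])s1)C)C.CO`. In kind, the step is an addition of an N-heterocyclic carbene to an aldehyde, with methanol beside the oxygen.

I read the left side. The ring of the trimethylthiazolylidene has five atoms. C1 is the carbene carbon, bonded to the ring nitrogen and the ring sulfur. That nitrogen bears a methyl group. C8 is the aldehyde carbon of the substrate. It is double-bonded to O7 and carries one hydrogen and a benzene ring. On that benzene ring, a hydroxyl group stands on the carbon next to the one bearing C8. The methanol appears on both sides of the arrow, drawn unchanged.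

Now the right side. C8-C1 forms. O7-C8 falls to a single bond. O7 carries a negative formal charge, and the ring nitrogen a positive one. C8 now carries four groups: its hydrogen, O7, C1 and the benzene ring.

That gives me my next question. What does the transition state look like? The bond orders are Wiberg values, by GFN2-xTB. I take the new bond and the carbonyl bond in turn. The optimised structure shows C8-C1 at 2.09 Å in the transition structure, with a bond order of 0.36 for C8-C1. On the oxygen side I note a bond order of 1.57 for O7-C8. And in the product? I see C8-C1 at 1.53 Å at the product end of the path.

Now I turn to the energy. How high is the barrier? The measure is gas-phase free energy (1 atm, 298 K, Grimme's treatment of low modes), from the minimum on the reactant side; at the reactant end the molecules form a single complex. Behind both energies and geometries stands OrbMol v2, which is a neural network potential. The potential approximates ωB97M-V/def2-TZVPD. A small network taught on like steps at the potential's target DFT level adjusted the electronic energies and left the geometries unchanged. The calculation yields a 6.3 kcal/mol barrier. Where does the step finish? For the step as a whole I have a -4.1 kcal/mol reaction energy, from one end of the path to the other, with the products together as one complex. One arrangement and conformer of the partners was followed, and a lower one may exist. Not drawn is a hydrogen bond at all three points, from a hydroxyl hydrogen of the methanol to O7. The thermal terms stem from the potential without the correction.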